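What is the barrier of the step below, given that one saddle point can be quoted as several correct numbers?

In `COC(=O)[C:10]1=[CH:2]CCCC1=O.FC(F)(F)[C:7](=[O:9])[O:3][OH:8]>>COC(=O)[C@:10]12C(=O)CCC[C@H:2]1[O:8]2.FC(F)(F)[C:7]([OH:9])=[O:3]`, the bonds C10-O8, C2-O8 and H8-O9 form, while O8-H8 and O8-O3 break. C10 carries the ester group and stands next to the ring ketone carbon, and C2 is its neighbour on the other side. O8 leaves the peracid and bridges C10 and C2, and H8 passes to O9. C10-C2 drops to a single bond, C7-O9 drops to a single bond, and O3-C7 rises to a double bond. The carbon ring of the starting alkene has six atoms as drawn, and the product carries a three-membered ring fused onto it. As drawn, from left to right, this step is an epoxidation of an alkene by a peracid (the Prilezhaev reaction).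

Two questions are open. How high is the saddle point between these two sides? And how far does that number move from one kind of energy to the next?

The level is ωB97M-V/def2-TZVP//B3LYP-D3(BJ)/def2-SVP in the gas phase, the energies are given in electronic energy and a barrier is counted from the separated molecules, unless something else is named. The starting figure for this saddle point is a 20.9 kcal/mol barrier above the separated molecules, in electronic energy at ωB97M-V/def2-TZVP//B3LYP-D3(BJ)/def2-SVP in the gas phase.

Vibrations enter next, through their zero-point term, and the calculation arrives at a 20.4 kcal/mol barrier above the separated molecules, in electronic energy with zero-point energy at ωB97M-V/def2-TZVP//B3LYP-D3(BJ)/def2-SVP in the gas phase. The enthalpy of activation is the enthalpy of the saddle point minus that of the separated molecules, with the thermal terms of both included. For this step the value is a 20.5 kcal/mol barrier above the separated molecules, in enthalpy at ωB97M-V/def2-TZVP//B3LYP-D3(BJ)/def2-SVP in the gas phase.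

What does the step of the reader's choice become once free energy is quoted? The answer is a 31.5 kcal/mol barrier above the separated molecules, in free energy (harmonic, 1 atm) at ωB97M-V/def2-TZVP//B3LYP-D3(BJ)/def2-SVP in the gas phase. Seen as a shift, the barrier, counted from the separated molecules, rises by 10.6 kcal/mol when free energy (harmonic, 1 atm) takes the place of electronic energy at B3LYP-D3(BJ)/def2-SVP in the gas phase.

Does the treatment of the low modes move this number? Changing it leads to a 33.6 kcal/mol barrier above the separated molecules, in free energy (low modes after Grimme, 1 atm) at ωB97M-V/def2-TZVP//B3LYP-D3(BJ)/def2-SVP in the gas phase.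

The standard state is the remaining choice. With the harmonic treatment, the other standard state gives a 29.6 kcal/mol barrier above the separated molecules, in free energy (harmonic, 1 M) at ωB97M-V/def2-TZVP//B3LYP-D3(BJ)/def2-SVP in the gas phase. With the low modes treated as before, the calculation reaches a 31.7 kcal/mol barrier above the separated molecules, in free energy (low modes after Grimme, 1 M) at ωB97M-V/def2-TZVP//B3LYP-D3(BJ)/def2-SVP in the gas phase.

Where does the step lead, once the saddle point is passed?

The step has a reaction energy that comes to -52.2 kcal/mol between the minima at the two ends of the path, in electronic energy at ωB97M-V/def2-TZVP//B3LYP-D3(BJ)/def2-SVP in the gas phase.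

The path shows a reaction energy that comes to -50.0 kcal/mol between the minima at the two ends of the path, in electronic energy at B3LYP-D3(BJ)/def2-SVP in the gas phase.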